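Question: for the step `C[C:6](=[CH2:8])[C:4](C)=[O:7].C1C[CH:1]=[CH:2]O1>>C[C:6]1=[C:4](C)[O:7][C@H:1]2CCO[C@H:2]2[CH2:8]1`, which bonds are made and lost, and what separates its two sides in the calculation?

On the left, `[CH2:8]=[C:6](C)[C:4](C)=[O:7]` is an open-chain ketone: C4 is the carbonyl carbon, double-bonded to O7, and it carries a methyl group. Next to it stands C6, which also carries a methyl group and is double-bonded to the methylene end C8. The other molecule, `[CH:1]1=[CH:2]OCC1`, is a five-membered ring with one oxygen and one carbon-carbon double bond, C2-C1. The ring oxygen sits on C2 and a ring methylene group sits on C1, and each of these two carbons carries one hydrogen.

As drawn, from left to right, this step is a hetero-Diels-Alder reaction of a heterodiene with an alkene.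

The chain O7, C4, C6, C8 is the heterodiene and C2-C1 is the alkene. Two bonds form: C8-C2 joins the methylene end to the carbon bearing the ring oxygen, and O7-C1 joins the carbonyl oxygen to the carbon bearing the ring methylene group. C8-C6 drops to a single bond, C4-O7 drops to a single bond and C2-C1 drops to a single bond. C6-C4 rises to a double bond. The product `C[C:6]1=[C:4](C)[O:7][C@H:1]2CCO[C@H:2]2[CH2:8]1` is one molecule with two rings that share C2-C1: the five-membered ring of the starting material and a new ring of six atoms, which holds O7, C4, C6 and C8. C1 and C2 are stereocentres in the product as drawn.

The two reaction energies told here are taken between the separate, relaxed molecules of the two sides, as the product side's energy less the reactant side's; throughout this class two molecules become one; geometries, harmonic frequencies and energies are all computed at B3LYP-D3(BJ)/def2-SVP in the gas phase. This step's reaction energy is -27.8 kcal/mol in electronic energy and -23.1 kcal/mol with zero-point energy: a correction of +4.7 kcal/mol. Zero-point energy is what vibrations hold even at absolute zero; where two molecules join, part of their translation and rotation turns into new vibrations, which add to the product side's zero-point energy. Class aside, over 22,029 computed steps in which two molecules become one, none larger than 28 non-hydrogen atoms, the median correction is +4.5 kcal/mol, four in five from +3.4 kcal/mol to +5.6 kcal/mol; where no class is known, add 4.5 kcal/mol to the electronic reaction energy and keep a margin of 1.1 kcal/mol. That margin comes from the classes counted, most of them cycloadditions, and holds less often outside them. Narrowed to this class (174 counted steps) the median correction is +5.3 kcal/mol and four in five fall between +4.9 kcal/mol and +6.0 kcal/mol; this step's own correction lies under that range. The class's rule gives a further step's reaction energy with zero-point energy as its electronic reaction energy plus 5.3 kcal/mol, give or take 0.7 kcal/mol, that range's farthest reach from its median; such a margin covers the correction alone and says nothing of how accurate either reaction energy is. Here the rule by the count of molecules yields -23.3 kcal/mol and the calculation -23.1 kcal/mol: a gap of 0.2 kcal/mol, inside that rule's margin of 1.1 kcal/mol. With the class known, -27.8 kcal/mol plus 5.3 kcal/mol comes to -22.5 kcal/mol, which leaves 0.6 kcal/mol to the computed -23.1 kcal/mol, inside the class's margin of 0.7 kcal/mol; on this step the rule by the count of molecules is the closer of the two; since the class's margin is the longer side of the class's range, a step beyond the end nearer the median can still lie inside that margin.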